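Start with the groups on the ring of the sulfone `C[C@@H:9]1[CH:4]=[C:2](c2ncco2)[CH2:8][S:1]1(=O)=O`. C9 carries a methyl group and one hydrogen, and it is the stereocentre of the molecule. C2 carries an oxazole ring, attached through the oxazole carbon that stands between its nitrogen and its oxygen. C4, next to C2, carries one hydrogen, and C8, on the other side of C2, is a methylene carbon. S1 carries two oxygens and is bonded to both C9 and C8. The ring has five members: four carbons and the sulfur. Its one double bond joins C4 and C2, so the methyl-bearing carbon stands next to one end of that double bond and the methylene carbon next to the other.

The reaction as drawn is `C[C@@H:9]1[CH:4]=[C:2](c2ncco2)[CH2:8][S:1]1(=O)=O>>C/[CH:9]=[CH:4]/[C:2](c1ncco1)=[CH2:8].O=[S:1]=O`. Both bonds to sulfur go: C9-S1 breaks and C8-S1 breaks, and S1 leaves with its two oxygens as sulfur dioxide. In the same step, C9-C4 rises to a double bond, C2-C8 rises to a double bond, and C4-C2 drops to a single bond.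

The organic product is the open-chain diene `[CH2:8]=[C:2](/[CH:4]=[CH:9]/C)c1ncco1`, with a backbone that runs C9, C4, C2, C8. The methyl group stays on C9, which now carries that group and one hydrogen on a double bond, so the stereocentre of the starting material is gone. That double bond is drawn trans, with the methyl group and C2 on opposite sides of it. The oxazole ring stays on C2, now an inner carbon of the diene, and C8 is the bare methylene end.

As drawn, this reaction is a cheletropic loss of sulfur dioxide from a 3-sulfolene to a diene; a card of that class is counted over 36 such reactions that we have computed ourselves, each with a path that joins its two ends; all of them are computed here along the path that forms the new stereogenic double bond in the (E) form, start from a 3-sulfolene with groups at position 2 or 5 and at position 3 or 4, and vary in the group on a double-bond carbon of 3-sulfolene, with a fixed methyl group on the saturated ring carbon on the far side of the double bond. The level is ωB97M-V/def2-TZVP//B3LYP-D3(BJ)/def2-SVP in the gas phase, the energies are electronic, and a barrier counts from the minimum at the reactant end of the path. The card's barriers have a median of 32.4 kcal/mol; eight of ten lie between 31.3 kcal/mol and 33.3 kcal/mol. The card's test on itself: each member is left out in turn and given the median of the others; the mean absolute error is 0.7 kcal/mol, and 97% of the estimates lie within two kcal/mol. The card's estimate for this reaction, made without it, comes to 32.5 kcal/mol. The barrier from the calculation itself is 32.0 kcal/mol. Against the card's middle eight tenths this barrier lies inside the span. At 0.5 kcal/mol too high, the estimate's miss is about as large as the card's mean error of 0.7 kcal/mol. At the saddle point, for C9-S1 the card's middle eight tenths run from 2.42 Å to 2.48 Å, the card's estimate is 2.45 Å, the calculated length 2.48 Å; for C8-S1 the card's middle eight tenths run from 2.10 Å to 2.20 Å, the card's estimate is 2.14 Å, the calculated length 2.12 Å. As judged by how far its bonds have changed, the saddle point is central.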